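Exam question: trace the reaction `C1CC1[N+:4](=[CH2:9])[O-:1].C[C:7]#[C:8]c1ccc(Br)cc1>>C[C:7]1=[C:8](c2ccc(Br)cc2)[O:1][N:4](C2CC2)[CH2:9]1` along its path from the reactant end to the product end, and state where the transition state lies and how the new bonds change relative to each other.

Answer: two bonds have to be made, C9-C7 and O1-C8, and no bond is drawn as breaking. C9-N4 drops to a single bond, and C7-C8 drops to a double bond. The nitrone `C1CC1[N+:4](=[CH2:9])[O-:1]` carries the negative formal charge on O1 and the positive one on N4. N4 also bears the cyclopropyl ring, and C9 is the methylene end, double-bonded to N4. The alkyne `C[C:7]#[C:8]c1ccc(Br)cc1` has its triple bond between C7 and C8. C7 bears the methyl group and C8 the bromophenyl ring, with the bromine para to C8. The product `C[C:7]1=[C:8](c2ccc(Br)cc2)[O:1][N:4](C2CC2)[CH2:9]1` holds a ring of five atoms, O1, N4, C9, C7 and C8 in sequence, with a double bond between C7 and C8. The methyl group stays on C7, the bromophenyl ring on C8 and the cyclopropyl ring on N4.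

The step drawn here, read from left to right, is a 1,3-dipolar cycloaddition of a nitrone to an alkyne.

For what comes now, the level is B3LYP-D3(BJ)/def2-SVP in the gas phase, the energies are given in electronic energy and a barrier is counted from the complex of the two partners, unless something else is named. In addition, bond orders are Wiberg bond orders in the IAO basis and charges are IAO charges.

The pairs of atoms to watch along the path are C9 with C7 and O1 with C8. 26% of the way along the stretch of the path in which the bonds change, the electronic energy at B3LYP-D3(BJ)/def2-SVP in the gas phase lies 16.0 kcal/mol above the complex of the two partners; C9-C7 measures 2.26 Å (bond order 0.23), O1-C8 measures 2.36 Å (0.15).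

Where does the transition state lie? The transition state comes at 37% of the stretch of the path in which the bonds change. Its height comes out as a 17.5 kcal/mol barrier at B3LYP-D3(BJ)/def2-SVP in the gas phase, in electronic energy, above the complex of the two partners. Beside it stands a 20.6 kcal/mol barrier at ωB97M-V/def2-TZVP//B3LYP-D3(BJ)/def2-SVP in the gas phase, in electronic energy, above the complex of the two partners.

Is that transition state early or late? Early or late is judged here by the bond orders: on average the two forming bonds have come 32% of their way at the transition state (early under 40%, late over 60%), which makes it early; the place on the way, in per cent of the stretch, is a second measure.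

Do C9-C7 and O1-C8 change together or one after the other? Along the path O1-C8 lags behind C9-C7. In the calculation, C9-C7 is half changed at 43% of the stretch of the path in which the bonds change, and O1-C8 is half changed at 63% of that stretch.

Which of the two new bonds has come further at the transition state? At the transition state, C9-C7 is further along than O1-C8. Along the path the bonds change in one stage.

On the product side of the saddle point, the bonds to read are again C9-C7 and O1-C8. 76% of the way along the stretch of the path in which the bonds change, the electronic energy at B3LYP-D3(BJ)/def2-SVP in the gas phase lies 3.1 kcal/mol below the complex of the two partners; C9-C7 measures 1.58 Å (bond order 0.91), O1-C8 measures 1.84 Å (0.66).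

The point at 76% of that stretch is not the path's end: its energy stands 33.3 kcal/mol above the minimum at the product end of the path. The step has a reaction energy of -36.4 kcal/mol at B3LYP-D3(BJ)/def2-SVP in the gas phase, in electronic energy, between the minima at the two ends of the path.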